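`C1CC1[C:2](/[CH:7]=[CH:5]\[CH:4]=[CH2:1])=[O:6]`

The forecaster thought first of a ring closure: it pictured the chain of six atoms from O6 through C2, C7, C5 and C4 to C1 coiling up until its two ends join. Let us put the structures on the whiteboard and go along with that. We start from `C1CC1[C:2](/[CH:7]=[CH:5]\[CH:4]=[CH2:1])=[O:6]` and we end at `C1CC1[C:2]1=[CH:7][CH:5]=[CH:4][CH2:1][O:6]1`. As drawn, C1-O6 forms, and it is the only new bond. The other bonds trade places around the ring: C4-C5 rises to a double bond, C7-C2 rises to a double bond, C1-C4 drops to a single bond, C5-C7 drops to a single bond, and C2-O6 drops to a single bond. The cyclopropyl group hangs on C2 and stays as it is.

The forecaster reasoned that bonding would be kept up all along such a closure. It expected the cost to come from the loss of conjugation between the carbonyl group and the diene and from bending the chain. The forecaster judged that the cyclopropyl group would leave the barrier about where an alkyl group would. It thought that the oxygen end would attack the terminal carbon somewhat like a nucleophile, and that this should take a little off the barrier compared with an all-carbon chain. For the new bond at the saddle point the forecaster expected something clearly bonding yet still stretched beyond a single bond. It reasoned that bonds between carbon and oxygen would run shorter than those between two carbons, and that the distance should be set accordingly. Finally, the forecaster assumed that the open and the closed form would lie close in energy, so that the saddle point should sit midway along the path.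

Now we turn to the calculation, geometry before energy. The optimised saddle point, with a single imaginary frequency of 462i cm-1, has C1-O6 at 1.96 Å at the transition state, against C1-O6 at 1.43 Å at the product end of the path. On that distance, the blind forecast of 2.05 Å for C1-O6 at the transition state came out 0.09 Å too long, which counts as a hit.

For the energies we need a convention: what follows is electronic energy at M06-2X/def2-TZVP on geometries from B3LYP-D3(BJ)/def2-SVP in the gas phase wherever nothing else is named, with each barrier counted from the minimum at the reactant end of the path. The climb from the open dienone comes out as a 17.9 kcal/mol barrier in electronic energy above the minimum at the reactant end of the path at M06-2X/def2-TZVP//B3LYP-D3(BJ)/def2-SVP in the gas phase. The blind forecast of 24.0 kcal/mol for the barrier in electronic energy above the minimum at the reactant end of the path at M06-2X/def2-TZVP//B3LYP-D3(BJ)/def2-SVP in the gas phase came out 6.1 kcal/mol too high. Across the whole step we find a reaction energy of -7.3 kcal/mol in electronic energy between the minima at the two ends of the path at M06-2X/def2-TZVP//B3LYP-D3(BJ)/def2-SVP in the gas phase.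

How far have the bonds come at the top? A word on terms: by bond order is meant the Wiberg bond order in the IAO basis, by charge the IAO charge, at B3LYP-D3(BJ)/def2-SVP. The new bond shows a bond order of 0.39 for C1-O6 at the transition state, and C1-O6 stands at 39% of its change in bond order. Around the carbon chain we read a bond order of 1.42 for C1-C4, a bond order of 1.41 for C4-C5 and a bond order of 1.43 for C5-C7. At the carbonyl end there are a bond order of 1.27 for C7-C2 and a bond order of 1.48 for C2-O6. As for the course of it, along the path the bonds change in one stage. That brings us to where the saddle point lies on the path: the blind forecast that the transition state would be central does not hold: the saddle point is early.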